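`[H]/N=[C:7]([O:6]N)/[C:1](C)=[CH:2]/O`

Two bonds have to be dealt with at once. C2-O6 forms and C7-O6 breaks, which carries the oxygen O6, with the amino group it bears, from one carbon to another. The reactant is `[H]/N=[C:7]([O:6]N)/[C:1](C)=[CH:2]/O` and the product is `C[C:1](=[C:7]=N)[CH:2](O)[O:6]N`. In the reactant O6 stands on C7, the carbon of the imine. C7 is joined to C1, the carbon with the methyl group, and C1 is doubly bonded to C2, the carbon with the hydroxyl group. In the product O6 stands on C2. The bond C1-C2 drops to a single bond, and C7-C1 rises to a double bond, so C7 ends with a double bond on either side.

What has to be known about the saddle point? The oxygen leaves C7 and arrives at C2, and C1 lies between these two carbons. At the transition state the reacting atoms C7, C1, C2 and O6 form a ring of four atoms. Its geometry, and those of the minima on both sides, were optimised at B3LYP-D3(BJ)/def2-SVP in the gas phase; every other level named below is a single point on those geometries.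

How high is the barrier, and how does the number depend on the level that is named with it? A number means nothing until its convention is fixed: barriers are counted from the minimum at the reactant end of the path; unless something else is named they are given in electronic energy, in the gas phase, at B3LYP-D3(BJ)/def2-SVP.

With that settled, the question of height has three answers: with the saddle point and the minima on both sides kept as optimised at B3LYP-D3(BJ)/def2-SVP, the barrier in electronic energy above the minimum at the reactant end of the path in the gas phase comes to 63.3 kcal/mol at B3LYP-D3(BJ)/def2-SVP, 63.9 kcal/mol at B3LYP/def2-SVP and 65.2 kcal/mol at ωB97M-V/def2-TZVP.

What lies at the other end of the path, and at what cost? For the geometry's own level the calculation finds a reaction energy of 22.3 kcal/mol in electronic energy between the minima at the two ends of the path at B3LYP-D3(BJ)/def2-SVP in the gas phase. The second level gives a reaction energy of 22.9 kcal/mol in electronic energy between the minima at the two ends of the path at B3LYP/def2-SVP//B3LYP-D3(BJ)/def2-SVP in the gas phase. The third level yields a reaction energy of 20.4 kcal/mol in electronic energy between the minima at the two ends of the path at ωB97M-V/def2-TZVP//B3LYP-D3(BJ)/def2-SVP in the gas phase.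

What remains to be asked is the size of each shift in the barrier against the geometry's own level. As for the dispersion term, at B3LYP-D3(BJ)/def2-SVP, in electronic energy, the D3(BJ) dispersion term moves the barrier, counted from the minimum at the reactant end of the path, by 0.6 kcal/mol, which counts as about the same. As for the third level, set against B3LYP-D3(BJ)/def2-SVP, ωB97M-V/def2-TZVP//B3LYP-D3(BJ)/def2-SVP raises the barrier, counted from the minimum at the reactant end of the path, by 1.8 kcal/mol, both in electronic energy in the gas phase.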